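Read from the structures as drawn, the nitrile oxide `C[C:2]#[N+:9][O-:3]` carries a methyl group on C2, the carbon end of its chain of three atoms C2, N9 and O3, and the alkyne `CC[C:7]#[C:8]C(=O)OC` carries an ethyl group on C7 and a methyl ester group on C8. The ethyl group is joined to C7 through its methylene end, the ester group to C8 through its carbonyl carbon, and none of C2, C7 and C8 bears hydrogen. The reaction as drawn is `C[C:2]#[N+:9][O-:3].CC[C:7]#[C:8]C(=O)OC>>CC[c:7]1[c:2](C)[n:9][o:3][c:8]1C(=O)OC`. As drawn, from left to right, this step is a 1,3-dipolar cycloaddition of a nitrile oxide to an alkyne.

The nitrile oxide bears a formal positive charge on N9 and a formal negative charge on O3; C2-N9 is drawn as a triple bond and N9-O3 as a single bond. C7-C8 is the triple bond of the alkyne. The drawing pairs the ends of the two molecules: C2 with C7, and O3 with C8. The oxygen end thus meets the carbon that bears the ester group, and the carbon that bears the methyl group meets the carbon that bears the ethyl group. Two bonds form, C2-C7 and O3-C8, and no bond is drawn as broken. At the saddle point the reacting atoms form a ring of five atoms.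

The product `CC[c:7]1[c:2](C)[n:9][o:3][c:8]1C(=O)OC` is an isoxazole, a neutral five-membered ring closed by the new bonds C2-C7 and O3-C8. In it C2 bears the methyl group, C7 the ethyl group and C8 the ester group, while N9 and O3 bear no substituent. Neither C2-N9 nor C7-C8 remains triple there: both are bonds of the ring. Counted from the separated molecules: electronic energies, gas phase, geometries from B3LYP-D3(BJ)/def2-SVP throughout. Between B3LYP/def2-SVP and B3LYP-D3(BJ)/def2-SVP this step's barrier moves by -6.7 kcal/mol: from 18.1 kcal/mol to 11.4 kcal/mol. The 111 steps of its class computed alike show -6.8 kcal/mol in the median for that change, eight of ten between -8.5 kcal/mol and -5.2 kcal/mol: this step lies inside that span. In eight of ten or more of these steps the class's median, added to the barrier at B3LYP/def2-SVP, gave the barrier at B3LYP-D3(BJ)/def2-SVP to within 1.7 kcal/mol: on a next step of the class computed alike allow for that much. For this step the sum is 11.3 kcal/mol and the barrier at B3LYP-D3(BJ)/def2-SVP 11.4 kcal/mol: 0.1 kcal/mol apart, within the allowance; taken as it is, the barrier at B3LYP/def2-SVP misses that at B3LYP-D3(BJ)/def2-SVP by 6.7 kcal/mol; this step is one of the 111 steps counted.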